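For the step `C[C:6]([CH3:1])=[CH:7][C-:2](C)[N+:4]#[C:5]c1ccc(Br)cc1>>C[C:6](=[CH2:1])/[CH:7]=[C:2](C)\[N:4]=[CH:5]\c1ccc(Br)cc1`, which bonds change between which atoms, and what barrier does the calculation give for it?

The bond H1-C5 has to be made and the bond H1-C1 has to be broken. The step drawn here, read from left to right, is a [1,6] shift of hydrogen from a methyl group, cis to the dipole on the far carbon of the vinyl group, to the nitrile carbon of a C-vinyl nitrile ylide, giving a 2-azatriene. The reactant carries its two formal charges on neighbouring atoms: C2 is the negative centre and N4 the positive one. C2 also bears a methyl group and is bonded to C7, a carbon with one hydrogen of its own. C7 is joined by a double bond to C6, and C6 bears two methyl groups. One of these methyl groups contains C1, which holds H1. N4 is tied by a triple bond to C5, which carries no hydrogen in the reactant; its other substituent is a phenyl ring with bromine in the para position. The chain that links the two ends of the shift runs C1, C6, C7, C2, N4, C5.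

In the product, C5 bears the former H1 and the bromophenyl ring, and the carbon-nitrogen triple bond of the reactant is drawn double. C1-C6 rises to a double bond, and C1 is left as a methylene end with two hydrogens. C6-C7 drops to a single bond, and C7-C2 rises to a double bond. The product carries no formal charges.

Barriers from the reactant at its lowest located minimum, in electronic energy, in the gas phase, on geometries optimised at B3LYP-D3(BJ)/def2-SVP. From B3LYP-D3(BJ)/def2-SVP to B3LYP-D3(BJ)/def2-TZVP this step's barrier goes from 10.4 kcal/mol to 11.8 kcal/mol: by +1.4 kcal/mol. Computed alike, 166 steps of its class show a median move of +1.4 kcal/mol; between +1.1 kcal/mol and +1.7 kcal/mol fall eight of ten moves: this step lies inside that span. The barrier at B3LYP-D3(BJ)/def2-TZVP of a next step computed alike is estimated by its barrier at B3LYP-D3(BJ)/def2-SVP with the class's median added, give or take 0.3 kcal/mol: it held in eight of ten or more of these steps. If nothing is added, this step's barrier at B3LYP-D3(BJ)/def2-SVP is 1.4 kcal/mol off the one at B3LYP-D3(BJ)/def2-TZVP; the sum with the median is 11.8 kcal/mol, 0.0 kcal/mol the distance left: within the allowance. This step belongs to the 166 steps counted.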